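`COC[C:6]1=[CH:1][CH2:9][N:7]=[N:4][C@H:3]1c1ccccc1>>COC/[C:6]([CH:1]=[CH2:9])=[CH:3]\c1ccccc1.[N:7]#[N:4]`

`CC[C:6]1=[CH:1][CH2:9][N:7]=[N:4][C@H:3]1c1ccccc1>>CC/[C:6]([CH:1]=[CH2:9])=[CH:3]\c1ccccc1.[N:7]#[N:4]`

Read from left to right, both reactions drawn here are of one class: each is a retro-Diels-Alder loss of dinitrogen from a 3,6-dihydropyridazine to a diene.

The ring and the bond changes stay the same in the methoxymethyl member and the ethyl member. Each starts from a six-membered ring holding two neighbouring nitrogens joined by a double bond, plus one carbon-carbon double bond. Going round by the labels, C6 is double-bonded to C1, C1 is joined to the methylene carbon C9, and C9 is joined to N7. N7 is double-bonded to N4, N4 is joined to C3, and C3 is bonded back to C6. C3 carries a phenyl ring and one hydrogen.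

Two bonds break, C9-N7 and C3-N4, and the drawing shows no bond forming between atoms that were unbonded. C9-C1 rises to a double bond, C6-C3 rises to a double bond, C1-C6 drops to a single bond, and N4-N7 rises to a triple bond.

The one group that is changed sits on C6, a ring carbon that keeps both its ring neighbours while its bonds to them change order. C6 is also next to C3, which loses its bond to N4. In the ethyl member the group is a methylene carrying a methyl. In the methoxymethyl member the methylene carries an oxygen, and that oxygen carries the methyl.

The products are dinitrogen and an open-chain diene that runs C9, C1, C6, C3, with the phenyl ring on C3 and the changed group on C6.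

Which barrier is the lower is said only for gaps over 1.0 kcal/mol; one set of geometries, from B3LYP-D3(BJ)/def2-SVP, serves both levels; the barriers are given in electronic energy, in the gas phase; for either member a barrier is the height above the reactant at its lowest located minimum.

At B3LYP/def2-SVP one finds a barrier of 8.0 kcal/mol for the methoxymethyl member and of 8.2 kcal/mol for the ethyl member: 0.2 kcal/mol apart, and so too close to call.

For the methoxymethyl member the barrier at B3LYP-D3(BJ)/def2-SVP is 7.7 kcal/mol, for the ethyl member it is 9.2 kcal/mol; between the two lies a gap of 1.5 kcal/mol, the methoxymethyl member being the lower.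

Going from B3LYP/def2-SVP to B3LYP-D3(BJ)/def2-SVP, the barrier of the methoxymethyl member moves by -0.3 kcal/mol, that of the ethyl member by +1.0 kcal/mol; taken as the ethyl member's barrier less the methoxymethyl member's, the gap is +0.2 kcal/mol at B3LYP/def2-SVP and +1.5 kcal/mol at B3LYP-D3(BJ)/def2-SVP, a move of 1.3 kcal/mol.

Across 315 counted pairs of 253 reactions in this class, barriers move by 0.4 kcal/mol in the median, gaps by 0.3 kcal/mol, each taken without its sign; in eight of ten pairs the gap moves by 0.8 kcal/mol at most; 159 of the pairs have a gap that is called at B3LYP/def2-SVP: at B3LYP-D3(BJ)/def2-SVP the order is kept in 128 of these, turned round in 1 and too close to call in 30; this pair is among those counted.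

Should a further pair of this class come up, the gap at B3LYP-D3(BJ)/def2-SVP is usually found within 0.8 kcal/mol of the gap at B3LYP/def2-SVP; against a gap's 0.3 kcal/mol, a barrier's own median move is 0.4 kcal/mol: more, but not twice as much; how true either level is lies outside these numbers.

Worked on this pair: a move of 1.3 kcal/mol, beyond the allowance of 0.8 kcal/mol; the order of the two is too close to call at B3LYP/def2-SVP and called at B3LYP-D3(BJ)/def2-SVP, with the methoxymethyl member the lower.

How often such an estimate holds was counted on some computed cases of the class; for further cases it may hold less often.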